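`c1ccc([C@H:3]([F:9])[CH2:7][SiH3:1])nc1>>[F:9][SiH3:1].c1ccc([CH:3]=[CH2:7])nc1`

`CC(C)(C)[C@@H:3]([F:9])[CH2:7][SiH3:1]>>CC(C)(C)[CH:3]=[CH2:7].[F:9][SiH3:1]`

Read from left to right, both reactions drawn here are of one class: each is a four-centre beta-elimination of a 2-substituted ethylsilane.

Notes to self. Same in both: a two-carbon chain, C7 and C3. C7 is a methylene carbon carrying the silyl group, whose silicon is Si1 with three hydrogens on it. C3 carries one hydrogen and the fluorine F9, and it is a stereocentre as drawn. Reading along the chain gives Si1, C7, C3, F9, and these are the reacting atoms. Both molecules are neutral, and each reaction starts from a single molecule.

Bond changes, the same for both members: Si1-F9 forms, Si1-C7 breaks and C3-F9 breaks, while C7-C3 rises to a double bond.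

Now the one change, the third substituent on C3. The 2-pyridyl member has a pyridine ring there, six-membered with one ring nitrogen, joined through the ring carbon next to that nitrogen. The tert-butyl member has a quaternary carbon there, bearing three methyl groups. Either way the group sits directly on a reacting atom, C3.

Each reaction gives two molecules. One is fluorosilane, the same for both members, made of Si1, its three hydrogens and F9. The other is an alkene with a terminal methylene at C7 and the varied group on C3.

Both members' barriers are counted from the reactant at its lowest located minimum; the numbers compared are barriers at B3LYP-D3(BJ)/def2-SVP in the gas phase; two barriers that lie 1.0 kcal/mol or less apart count as too close to call; each structure is optimised at B3LYP-D3(BJ)/def2-SVP, and the harmonic frequencies are computed on it at the same level; a free energy here means 298.15 K and an ideal gas at 1 atm for every molecule.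

For the 2-pyridyl member the barrier in electronic energy is 34.8 kcal/mol, for the tert-butyl member it is 32.2 kcal/mol: the two lie 2.6 kcal/mol apart, and the tert-butyl member has the lower barrier.

The barriers in free energy are 32.8 kcal/mol for the 2-pyridyl member and 31.2 kcal/mol for the tert-butyl member: the tert-butyl member has the lower one, by 1.6 kcal/mol.

From electronic energy to free energy the 2-pyridyl member's barrier moves by -2.0 kcal/mol and the tert-butyl member's by -1.0 kcal/mol; the tert-butyl member's barrier less the 2-pyridyl member's makes a gap of -2.6 kcal/mol before the change and of -1.6 kcal/mol after, a move of 1.0 kcal/mol.

Across 174 counted pairs of 131 reactions in this class, by size, the median move is 1.3 kcal/mol for a barrier and 0.6 kcal/mol for a gap, and eight gaps of ten move by 1.2 kcal/mol or less; among the 141 pairs with a called gap in electronic energy the order is the same in free energy for 125, the other way round for none and too close to call for 16; this pair is among those counted.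

Where a further pair of the class comes in, the gap in electronic energy stands for the gap in free energy, give or take 1.2 kcal/mol in eight cases of ten; the barriers themselves move at least twice as far: 1.3 kcal/mol in the median against 0.6 kcal/mol; what is counted is how the change of the kind of energy carries through a pair, not the error of the harmonic treatment.

This pair's gap moves by 1.0 kcal/mol, within the 1.2 kcal/mol that eight of ten keep; the pair's order holds: the tert-butyl member has the lower barrier in electronic energy and in free energy.

How often such an estimate holds was counted on some computed cases of the class; for further cases it may hold less often.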